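The forecaster saw the two drawn molecules, the list of bonds that change, and the method and medium to be used. It saw no geometry, no energy and no bond order. The drawings are `[CH2-:2]/[N+:3](C)=[CH:1]\C#N` and `[CH:4]#[C:5]SC`, and the product is `CS[C:5]1=[CH:4][C@H:1](C#N)[N:3](C)[CH2:2]1`, a five-membered ring with one nitrogen in it. To fix the names, partner A is `[CH2-:2]/[N+:3](C)=[CH:1]\C#N`, which bears C1, C2 and N3, and partner B is `[CH:4]#[C:5]SC`, which bears C4 and C5. C1 carries the cyano group and C2 is a bare methylene end; N3 sits between them and carries a methyl group. On the alkyne, C4 is the end with the hydrogen and C5 carries the methylthio group. C1-C4 forms and C2-C5 forms, and that closes the ring.

The forecaster reasoned that the cyano group pulls electron density away from C1, so that C1 would be the electron-seeking end of its molecule; this premise is probably mistaken, since the cyano group steadies negative charge on C1 and that end is more likely C2. On the same premise, the forecaster thought that C2 would stay the electron-giving end, though that end is probably C1. On the alkyne, the forecaster argued that the sulfur lone pair pushes density toward C4 and would steady positive character growing on C5. From this the forecaster concluded that C4 reaching for C1 should be the best-paired contact. The C2-C5 contact was expected to get no help from the substituents, so the forecaster pictured C1-C4 as the tighter of the two contacts at the top of the path.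

For the height of the climb, the forecaster judged that one cyano group steadies the ylide only somewhat and that the alkyne is only weakly switched on. It reasoned that bringing two molecules together should add an entropy cost to that. For the position of the top, the forecaster argued that two strong carbon-carbon bonds are made and that the reaction should release a great deal of energy. It therefore expected the top to come while both contacts are still long and the alkyne hardly bent.

Now the geometry of the saddle point. The optimised structure has C1-C4 measuring 2.46 Å at the transition state. On this contact, the forecast of 2.25 Å for C1-C4 came out 0.21 Å too short. The other contact comes out as C2-C5 measuring 2.43 Å. The forecast of 2.45 Å for C2-C5 came out 0.02 Å too long, which counts as a hit.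

How far have the bonds come at that point? A word on the yardstick: bond orders are Wiberg bond orders in the IAO basis and charges are IAO charges, at B3LYP-D3(BJ)/def2-SVP. By that yardstick, C1-C4 stands at 21% of its change in bond order at the transition state, and C2-C5 stands at 21% of its change in bond order. As to where the top lies along the path, the blind forecast that the transition state would be early holds: this is an early transition state.

That leaves the energy. The convention is this: what follows is free energy (low modes after Grimme, 1 M) at ωB97M-V/def2-TZVP on geometries from B3LYP-D3(BJ)/def2-SVP in the gas phase wherever nothing else is named, with each barrier counted from the separated molecules. Splitting the saddle point into its two parts, the calculation finds 6.6 kcal/mol of electronic energy to distort partner A into its transition-state shape at B3LYP-D3(BJ)/def2-SVP in the gas phase. The alkyne side takes 6.6 kcal/mol of electronic energy to distort partner B into its transition-state shape at B3LYP-D3(BJ)/def2-SVP in the gas phase. Set against these is an electronic interaction energy of -14.9 kcal/mol between the two distorted partners at the transition state at B3LYP-D3(BJ)/def2-SVP in the gas phase. For the step as a whole the result is a reaction energy in free energy (low modes after Grimme, 1 M) between the separate, relaxed molecules of the two sides at ωB97M-V/def2-TZVP//B3LYP-D3(BJ)/def2-SVP in the gas phase that comes to -61.7 kcal/mol. The climb itself is computed as a barrier of 13.0 kcal/mol in free energy (low modes after Grimme, 1 M) above the separated molecules at ωB97M-V/def2-TZVP//B3LYP-D3(BJ)/def2-SVP in the gas phase. Regarding that height, the blind forecast of 19.0 kcal/mol for the barrier in free energy (low modes after Grimme, 1 M) above the separated molecules at ωB97M-V/def2-TZVP//B3LYP-D3(BJ)/def2-SVP in the gas phase came out 6.0 kcal/mol too high.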